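The ring of atoms in which the bonds change can be picked straight out of the reaction as drawn: `C=C[C:1]#[N+:6][O-:5].CC(C)(Br)[CH:7]=[O:2]>>C=C[C:1]1=[N:6][O:5][C@H:7](C(C)(C)Br)[O:2]1`. At the saddle point of this step, the reacting atoms C1, N6, O5, C7 and O2 form a ring of five atoms. As drawn, from left to right, this step is a 1,3-dipolar cycloaddition of a nitrile oxide to a carbonyl group.

Two molecules stand on the left. One of them, `C=C[C:1]#[N+:6][O-:5]`, is the nitrile oxide: a chain of C1, N6 and O5, with C1 triply bonded to N6, a formal plus charge on N6 and a formal minus charge on O5. The other, `CC(C)(Br)[CH:7]=[O:2]`, is an aldehyde: C7 is its carbonyl carbon and O2 its carbonyl oxygen. On the right stands a single molecule, `C=CC1=NO[C@H](C(C)(C)Br)O1`, with no formal charges.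

Read the labels round the ring and the work of the step is plain. C1 picks up the carbonyl oxygen, and the new bond C1-O2 forms. O5 picks up the carbonyl carbon, and the new bond O5-C7 forms. Those two new bonds close the ring of the product, which runs from C1 through N6, O5, C7 and O2 and back to C1. C1-N6 drops to a double bond. O2-C7 drops to a single bond. N6-O5 is drawn as a single bond on both sides. Every atom joined to another on the left is still joined to it on the right.

What do the reacting atoms carry? C1 bears a vinyl group, and its carbon-carbon double bond is drawn unchanged in the product. C7 bears one hydrogen and a tertiary carbon, and that carbon holds a bromine and two methyl groups. The bromine therefore stands on the carbon next to C7, outside the reacting atoms, and its bond to carbon is drawn intact on both sides. In the product, C7 holds O2, O5, the hydrogen and the bromine-bearing carbon, and it is drawn with one configuration.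

How far a bond has come means the share that it has made of its change in Wiberg bond order between the path's two ends; energies are electronic, at B3LYP-D3(BJ)/def2-SVP, in the gas phase, counted from the complex of the two partners. 16.1 kcal/mol up to the saddle point, -25.5 kcal/mol from end to end of the path. The saddle point has C1-O2 at 1.95 Å (bond order 0.32) and O5-C7 at 2.14 Å (bond order 0.29). 31%: so far, on the mean, the two forming bonds have come at the saddle point; over 50 steps of the class, computed alike, the median is 30%, and the middle eight tenths run from 27% to 31%: this step lies at the upper edge of that span, within a point of its end. Halved at the median of their reaction energies, -28.4 kcal/mol, these steps show a median of 29% at the saddle points of the more downhill half and of 31% in the other half: in this class the bonds have come less far at the saddle points of the more downhill steps; this step is of the less downhill half. Its class beside two others computed alike, in the order of their median reaction energies; each gives that median and the median of how far the bonds have come at the saddle points: 259 steps of the kind a 1,3-dipolar cycloaddition of an azomethine ylide to an alkene: -43.0 kcal/mol, 27%; this step's own class, 50 steps: -28.4 kcal/mol, 30%; 53 steps of the kind a 1,3-dipolar cycloaddition of a diazo compound to a nitrile: -10.0 kcal/mol, 33%. Within 3 points of the median of this step's class: there lie eight of ten or more of its steps, and so much a next step of the class has to allow for; less far the more downhill that next step is. On the same geometries the more reliable ωB97M-V/def2-TZVP gives this step a reaction energy of -36.3 kcal/mol. At ωB97M-V/def2-TZVP the median reaction energy for this step's class would be about -38 kcal/mol in place of -28.4 kcal/mol. At ωB97M-V/def2-TZVP the median reaction energy for the 1,3-dipolar cycloaddition of an azomethine ylide to an alkene would be about -52 kcal/mol in place of -43.0 kcal/mol.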